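Which bonds are new and which are gone on the product side of the step `C[C:7]#[N+:5][CH2-:9].COC(OC)[C:1]#[C:8]C>>COC(OC)[C:1]1=[C:8](C)[C:7](C)=[N:5][CH2:9]1`, and what does the calculation give for it?

In `[CH2-:9][N+:5]#[C:7]C`, a methyl group sits on C7, N5 carries the formal positive charge between C7 and C9, and C9 is a methylene end with the formal negative charge. In `C[C:8]#[C:1]C(OC)OC`, C8 bears a methyl group, and C1 bears a carbon that holds two methoxy groups and one hydrogen. As drawn, from left to right, this step is a 1,3-dipolar cycloaddition of a nitrile ylide to an alkyne.

The ylide reacts at C7 and C9, the alkyne at C8 and C1. Two bonds form and none breaks. C7-C8 forms between the two carbons that bear methyl groups. C9-C1 forms between the methylene end and the alkyne carbon that bears the methoxy-substituted carbon. The product `COC(OC)[C:1]1=[C:8](C)[C:7](C)=[N:5][CH2:9]1` is a neutral molecule with a five-membered ring that holds one nitrogen. C8-C1, a triple bond in the alkyne, drops to a double bond in the product. The carbon-nitrogen triple bond of the ylide stands as a carbon-nitrogen double bond on the product side. The formal charges on N5 and C9 are gone there.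

All energies are electronic energies in the gas phase; by reaction energy is meant the difference between the separate, relaxed molecules of the two sides; one set of geometries, optimised at B3LYP-D3(BJ)/def2-SVP, serves both levels. This step's reaction energy is -94.5 kcal/mol at B3LYP-D3(BJ)/def2-SVP and -88.1 kcal/mol at B3LYP-D3(BJ)/def2-TZVP: the reaction energy shifts by +6.4 kcal/mol. Over 296 counted steps of this class, the same change of level shifts the reaction energy by +5.6 kcal/mol in the median, by +5.1 kcal/mol to +6.4 kcal/mol in eight of ten; this step, one of those counted, lies at the upper end of that span. With a further step of this class in hand, add 5.6 kcal/mol to its reaction energy at B3LYP-D3(BJ)/def2-SVP to estimate the one at B3LYP-D3(BJ)/def2-TZVP, with a margin of 0.8 kcal/mol, that span's farthest reach from its median; the margin is on the shift between the two levels alone, not on how accurate either level is. Applied to this step, the rule turns -94.5 kcal/mol into -88.9 kcal/mol (plus 5.6 kcal/mol); the value computed at B3LYP-D3(BJ)/def2-TZVP is -88.1 kcal/mol, 0.8 kcal/mol away, inside the margin. This step's reaction energy is better taken from ωB97M-V/def2-TZVP, which on the same geometries gives -97.7 kcal/mol.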